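`C/[CH:8]=[CH:6]/[CH:3]=[CH:1]/Cl.O=C[CH:2]=[CH2:5]`

Two bonds have to be made in this step, C8-C2 and C1-C5, and none has to be broken outright. The diene `C/[CH:8]=[CH:6]/[CH:3]=[CH:1]/Cl` carries a methyl group on C8 and a chlorine atom on C1; its partner `[CH2:5]=[CH:2]C=O` carries the aldehyde group on C2, while C5 is a plain methylene end. Written with its labels, the step is `C/[CH:8]=[CH:6]/[CH:3]=[CH:1]/Cl.O=C[CH:2]=[CH2:5]>>C[C@@H:8]1[CH:6]=[CH:3][C@H:1](Cl)[CH2:5][C@H:2]1C=O`. Within the diene, C8-C6 drops to a single bond, C3-C1 drops to a single bond, and C6-C3 rises to a double bond. In the other molecule, C2-C5 drops to a single bond. The product `C[C@@H]1C=C[C@H](Cl)C[C@H]1C=O` is a cyclohexene that bears the methyl, chloro and aldehyde groups on three stereocentres.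

At the saddle point the reacting atoms form a ring of six atoms; the arrangement is exo and the diene is s-cis. The saddle point and the minima on both sides were optimised at B3LYP-D3(BJ)/def2-SVP in the gas phase, and every other level discussed below is a single point on those geometries. How high is the barrier, and by how much does its value differ when the level is exchanged? A convention comes before any value: unless something else is named, an energy here is an electronic energy at B3LYP-D3(BJ)/def2-SVP in the gas phase, and a barrier is counted from the separated molecules.

The shifts are taken before the barriers, beginning with the level nearest in name to the geometry's own. In electronic energy in the gas phase, the change from B3LYP-D3(BJ)/def2-SVP to B3LYP/6-31G(d)//B3LYP-D3(BJ)/def2-SVP raises the barrier, counted from the separated molecules, by 9.9 kcal/mol. For the next level, in electronic energy in the gas phase, the change from B3LYP-D3(BJ)/def2-SVP to PBE0-D3(BJ)/def2-SVP//B3LYP-D3(BJ)/def2-SVP lowers the barrier, counted from the separated molecules, by 1.8 kcal/mol. Turning to the Minnesota entry, in electronic energy in the gas phase, the change from B3LYP-D3(BJ)/def2-SVP to M06-2X/6-311+G(d,p)//B3LYP-D3(BJ)/def2-SVP raises the barrier, counted from the separated molecules, by 4.2 kcal/mol. Two range-separated levels remain. In electronic energy in the gas phase, the change from B3LYP-D3(BJ)/def2-SVP to ωB97X-D/def2-SVP//B3LYP-D3(BJ)/def2-SVP raises the barrier, counted from the separated molecules, by 4.2 kcal/mol. Finally, in electronic energy in the gas phase, the change from B3LYP-D3(BJ)/def2-SVP to ωB97M-V/def2-TZVP//B3LYP-D3(BJ)/def2-SVP raises the barrier, counted from the separated molecules, by 7.3 kcal/mol.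

What is shown is one saddle point evaluated at six levels, nothing beyond that. As for the barriers themselves, on the geometries optimised at B3LYP-D3(BJ)/def2-SVP, the saddle point's and those of the minima on both sides, the barrier in electronic energy above the separated molecules in the gas phase comes to 10.6 kcal/mol at B3LYP-D3(BJ)/def2-SVP, 20.6 kcal/mol at B3LYP/6-31G(d), 14.9 kcal/mol at M06-2X/6-311+G(d,p), 8.8 kcal/mol at PBE0-D3(BJ)/def2-SVP, 17.9 kcal/mol at ωB97M-V/def2-TZVP and 14.8 kcal/mol at ωB97X-D/def2-SVP.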